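What could the forecaster see? It had the drawn structures of the two molecules, the bonds that change, the level and the medium. It had no number of the calculation: no energy, no length, no bond order.

The drawings come first. Partner A is `[H]/[C-:1]=[N+:3](N)/C=N\[H]`, which bears C1 and N3, and partner B is `C=[CH:5]C`, which bears C5 and H5. In partner A, C1 carries a negative formal charge and stands next to N3, which carries a positive one, an amino group and an imine arm. In partner B, C5 is the inner carbon of the double bond, and it bears a methyl group and H5. In the product, C1 holds the former H5 and C5, and the double bond of partner B is still there with C5 at one end. So two bonds form, C1-H5 and C1-C5, and one breaks, C5-H5, while C1-N3 drops to a single bond.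

What should such a change cost? The forecaster pictured C1 as a nucleophilic carbon. It reasoned that the step would be a formal insertion of that carbon into a vinylic carbon-hydrogen bond. The forecaster expected that bond to be strong and its hydrogen to lack acidity. It concluded that the nucleophilic carbon would have no easy polar handle, and it judged that the insertion would be expensive. The forecaster argued that the migrating hydrogen would need a tight three-center arrangement with both partial bonds developed.

What should the saddle point look like? The forecaster expected H5 roughly midway between the two carbons and somewhat closer to C5, because the carbon-carbon bond would pull the system over the saddle. The forecaster judged the bond orders to be roughly balanced, and it concluded that the transition state would be central.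

Now the energies. The level is ωB97M-V/def2-TZVP//B3LYP-D3(BJ)/def2-SVP in the gas phase and the energies are given in electronic energy, unless something else is named; a barrier is counted from the complex of the two partners. Start with what each partner pays. The 7.2 kcal/mol of electronic energy to distort partner A, the 19.2 kcal/mol of electronic energy to distort partner B and the electronic interaction energy of -12.7 kcal/mol between them add up to the barrier of 13.7 kcal/mol in electronic energy above the separated molecules at B3LYP-D3(BJ)/def2-SVP in the gas phase. The electronic distortion energy of partner A at B3LYP-D3(BJ)/def2-SVP in the gas phase, 7.2 kcal/mol, is smaller than that of partner B, 19.2 kcal/mol. The height of the saddle point comes out as a barrier in electronic energy above the complex of the two partners at ωB97M-V/def2-TZVP//B3LYP-D3(BJ)/def2-SVP in the gas phase that comes to 24.8 kcal/mol. The blind forecast of 35.0 kcal/mol for the barrier in electronic energy above the complex of the two partners at ωB97M-V/def2-TZVP//B3LYP-D3(BJ)/def2-SVP in the gas phase was 10.2 kcal/mol too high. The product side comes next, with a -57.8 kcal/mol reaction energy in electronic energy between the minima at the two ends of the path at ωB97M-V/def2-TZVP//B3LYP-D3(BJ)/def2-SVP in the gas phase. Along the path the bonds change in one stage.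

Then the hydrogen in transit. H5 begins on C5, with C5-H5 at 1.10 Å at the reactant end of the path. The optimised structure has C5-H5 at 1.36 Å at the transition state. The forecast of 1.30 Å for C5-H5 was 0.06 Å too short, which counts as a hit. On the receiving carbon, the saddle point shows C1-H5 at 1.24 Å. The forecast of 1.35 Å for C1-H5 was 0.11 Å too long. The product holds this hydrogen with C1-H5 at 1.10 Å at the product end of the path. The remaining bond between the two carbons has C1-C5 at 2.21 Å at the transition state, and the product carries C1-C5 at 1.52 Å at the product end of the path.

Last comes the look of the saddle point. By bond order is meant the Wiberg bond order in the IAO basis, by charge the IAO charge, at B3LYP-D3(BJ)/def2-SVP. The calculation finds a C1-H5 bond order of 0.56 at the transition state, a C1-C5 bond order of 0.47 and a C5-H5 bond order of 0.36. The bond between C1 and N3 comes with a C1-N3 bond order of 1.28. On average the three forming and breaking bonds stand at 56% of their change in bond order. The blind forecast that the transition state would be central holds: this is a central transition state.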